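Reading the groups off the drawing, starting from the step itself: `CC[C@:3]1(C(=O)N(C)C)[CH2:6][C:9](=O)[O:1]1>>CC[C:3](C(=O)N(C)C)=[CH2:6].O=[C:9]=[O:1]`. As drawn, from left to right, this step is a loss of carbon dioxide from a beta-lactone ([2+2] cycloreversion to an alkene).

The reactant, `CC[C@:3]1(C(=O)N(C)C)[CH2:6][C:9](=O)[O:1]1`, is a ring of four atoms: three carbons and one oxygen. C3 carries an ethyl group and a dimethylamide group, the latter attached through its carbonyl carbon, and C3 is drawn with a defined configuration. Its two ring neighbours are O1 and C6. C6 is a methylene carbon with two hydrogens. C9 is the ring carbonyl carbon: it has a double bond to an oxygen outside the ring and single bonds to O1 and C6. The product side has two separate molecules. One is the alkene `[CH2:6]=[C:3](CC)C(=O)N(C)C`, which holds C3 and C6 with their groups, and it has no configuration mark at C3. The other is carbon dioxide, `O=[C:9]=[O:1]`, which holds C9 and both its oxygens, O1 among them. C6-C9 breaks and C3-O1 breaks. C6-C3 rises to a double bond, and O1-C9 rises to a double bond; each of these joins atoms that are already bonded in the reactant.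

Each reaction energy is taken between the separate, relaxed molecules of the two sides; the geometries come from B3LYP-D3(BJ)/def2-SVP and stay the same at both levels; electronic energies in the gas phase are used throughout. At B3LYP-D3(BJ)/def2-SVP this step's reaction energy is -6.8 kcal/mol; at B3LYP-D3(BJ)/def2-TZVP it is -13.4 kcal/mol: the reaction energy shifts by -6.6 kcal/mol. Within the class, over 172 counted steps, the median shift is -6.0 kcal/mol and eight of ten fall between -6.7 kcal/mol and -5.1 kcal/mol; this step, one of those counted, lies inside that span. For a further step in this class, the reaction energy at B3LYP-D3(BJ)/def2-TZVP is estimated as the one at B3LYP-D3(BJ)/def2-SVP less 6.0 kcal/mol, usually to within 0.9 kcal/mol, as far as that span reaches from the median; what the margin covers is the shift's spread among the counted steps, not the error of either level. Worked on this step, -6.8 kcal/mol less 6.0 kcal/mol makes -12.8 kcal/mol; the calculation at B3LYP-D3(BJ)/def2-TZVP has -13.4 kcal/mol; the difference, 0.6 kcal/mol, is inside the margin.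

How often such an estimate holds was counted on some computed cases of the class; for further cases it may hold less often.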